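`C[CH2:8][OH:3].CCC/[CH:1]=[N:7]/C`

On the alcohol, C8 carries a methyl group, the hydroxyl oxygen O3 and the hydrogen H8, and O3 carries the hydrogen H3. On the imine, C1 carries a propyl chain and is double-bonded to N7, and N7 carries a methyl group. The reaction as drawn is `C[CH2:8][OH:3].CCC/[CH:1]=[N:7]/C>>C[CH:8]=[O:3].CCC[CH2:1][NH:7]C`.

As drawn, from left to right, this step is an uncatalysed transfer of two hydrogens from an alcohol to an imine.

Reading the labels, H8 moves from C8 to C1 and H3 moves from O3 to N7. So H8-C1 and H3-N7 form, and H8-C8 and O3-H3 break. C8-O3 rises to a double bond and C1-N7 drops to a single bond. Both hydrogens come from the one alcohol, and they land on the two ends of the one imine double bond.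

The forecaster reasoned that H3 would be acidic and N7 basic, so that this proton should move readily. The forecaster argued that the proton shift should make C1 more ready to take H8 as a hydride. The forecaster judged the move of H8 to be the costly part, since a strong carbon-hydrogen bond would have to break. The forecaster concluded that O3-H3 should change before H8-C8. The forecaster pictured a path in two stages under a single barrier: proton shift and then hydride shift. With no catalyst at hand, such a double transfer should be expensive. The forecaster reasoned that trading alcohol and imine for aldehyde and amine should be close to an even exchange, so that the transition state should sit near the middle of the path.

Now the calculation. Throughout, energies are given in electronic energy at B3LYP-D3(BJ)/def2-SVP in the gas phase and a barrier is counted from the complex of the two partners, unless something else is named. Bond orders are Wiberg bond orders in the IAO basis.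

Where does the transition state lie? The transition state comes at 44% of the stretch of the path in which the bonds change. With H8 between C8 and C1 and H3 between O3 and N7, at 44% of the stretch of the path in which the bonds change, the electronic energy at B3LYP-D3(BJ)/def2-SVP in the gas phase is 32.2 kcal/mol above the complex of the two partners, with H8-C1 at 1.53 Å (bond order 0.33), H3-N7 at 1.15 Å (0.60), H8-C8 at 1.28 Å (0.59), O3-H3 at 1.36 Å (0.29).

How high is this saddle point? The calculation puts the climb at a barrier of 37.8 kcal/mol in electronic energy above the complex of the two partners at ωB97M-V/def2-TZVP//B3LYP-D3(BJ)/def2-SVP in the gas phase. Next to it stands a barrier of 32.2 kcal/mol in electronic energy above the complex of the two partners at B3LYP-D3(BJ)/def2-SVP in the gas phase. The blind forecast of 39.0 kcal/mol for the barrier in electronic energy above the complex of the two partners at B3LYP-D3(BJ)/def2-SVP in the gas phase was 6.8 kcal/mol too high.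

Around H3, at the transition state, O3-H3 and H3-N7 are about equally far along. Around H8, at the transition state, H8-C8 and H8-C1 are about equally far along. Between the two hydrogens, at the transition state, O3-H3 is further along than H8-C8. The blind forecast that the transition state would be central holds: at the transition state the four forming and breaking bonds stand, on average, at 50% of their change in bond order; under 40% counts as early and over 60% as late, so it is central; the per cent of the stretch measures something else, the place on the way.

Do the bonds change together or one after the other? The blind forecast that the path would run in two stages does not hold: along the path the bonds change in one stage. The forecast that O3-H3 would change before H8-C8 along the path has the numbers leaning in its favour: they put O3-H3 ahead, though not by enough on every measure for a firm call. On the H3 side, O3-H3 has made half of its change by 38% of the stretch of the path in which the bonds change, and H3-N7 has made half of its change by 38% of that stretch. On the H8 side, H8-C8 has made half of its change by 51% of that stretch, and H8-C1 has made half of its change by 52% of that stretch.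

For the former H8 on C1 and the former H3 on N7, at 96% of the stretch of the path in which the bonds change, the electronic energy at B3LYP-D3(BJ)/def2-SVP in the gas phase is 10.3 kcal/mol above the complex of the two partners, with H8-C1 at 1.12 Å (bond order 0.86), H3-N7 at 1.02 Å (0.85), H8-C8 at 1.90 Å (0.06), O3-H3 at 1.80 Å (0.05). At 96% of that stretch the path is not yet at its end: the energy there lies 9.1 kcal/mol above the minimum at the product end of the path. The step carries a reaction energy of 1.2 kcal/mol in electronic energy between the minima at the two ends of the path at B3LYP-D3(BJ)/def2-SVP in the gas phase.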